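`[CH:3]#[N+:7][NH-:6].C/[CH:1]=[CH:9]/C>>C[C@@H:1]1[CH:3]=[N:7][NH:6][C@H:9]1C`

`[CH:3]#[N+:7][NH-:6].C/[CH:1]=[CH:9]/C=O>>C[C@H:1]1[CH:3]=[N:7][NH:6][C@@H:9]1C=O`

The pair shown is made of two reactions of a single class: from left to right as drawn, a 1,3-dipolar cycloaddition of a nitrile imine to an alkene each time.

The methyl member and the formyl member start from the same nitrile imine: C3 carries a hydrogen and a triple bond to N7, N7 carries the plus charge, and N6 carries the minus charge and a hydrogen. Its partner on the left-hand side is an open-chain alkene with the double bond C1-C9 and a methyl group on C1. On the right-hand side each member has one molecule, a five-membered ring of C1, C3, N7, N6 and C9. Two bonds are new there: C3-C1 forms and N6-C9 forms. C1-C9 drops to a single bond, C3-N7 is a double bond in place of the triple bond, and the two formal charges are gone. The one group changed is on C9: a methyl group in the methyl member, a formyl group in the formyl member. On both sides of each reaction that group sits directly on C9, an atom whose bonds change.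

Either member's reaction energy is a difference between the separate, relaxed molecules of the two sides: right-hand side less left-hand side; reaction energies are ranked with their signs, the more negative being the lower, and not ranked at 1.0 kcal/mol or less apart; the reaction energies compared come from the single level B3LYP-D3(BJ)/def2-SVP, for the gas phase; structures are not part of the comparison: reactants and products are those of B3LYP-D3(BJ)/def2-SVP, and so are the harmonic frequencies; free energy is meant at 298.15 K, with each molecule as an ideal gas at 1 atm; both reactions join two molecules into one; the entropy lost with the free motion of two molecules enters only the free energy, with a plus sign.

In electronic energy, -62.3 kcal/mol is computed as the reaction energy of the methyl member, -57.2 kcal/mol as that of the formyl member: a difference of 5.1 kcal/mol, and the methyl member lies lower.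

The reaction energies in free energy are -43.8 kcal/mol (the methyl member) and -38.7 kcal/mol (the formyl member): a difference of 5.1 kcal/mol, and the methyl member lies lower.

Run the formyl member's reaction forwards and the methyl member's backwards, on paper: the energy of that exchange is the formyl member's reaction energy less the methyl member's.

Between electronic energy and free energy the shifts in reaction energy are +18.5 kcal/mol for the methyl member, +18.5 kcal/mol for the formyl member; the difference is +5.1 kcal/mol both times: unchanged to the tenth.

In this class, where 149 pairs of 178 reactions are counted, this change of the kind of energy shifts a reaction energy by 19.2 kcal/mol and the difference within a pair by 0.4 kcal/mol, median sizes; in eight pairs out of ten the difference changes by at most 0.8 kcal/mol; ranking is possible in electronic energy for 101 pairs: in free energy the ranking comes out the same in 93, opposite in none, too close to call in 8; this pair is part of that count.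

For one more pair from the class, estimate the difference in free energy by the one in electronic energy; eight times out of ten the two lie within 0.8 kcal/mol; the lower member stays the lower in 93 of 101 pairs that can be ranked; the 0.4 kcal/mol of a difference compares with 19.2 kcal/mol for a reaction energy on its own: at least double; the counts compare one setting with the other and give no verdict on the harmonic treatment.

The rule holds exactly here: the difference is the same to the tenth at both settings; the ranking is the same both times: the methyl member lies lower in electronic energy and in free energy.

How often such an estimate holds was counted on some computed cases of the class; for further cases it may hold less often.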